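`C[C:1]#[C:5][CH:4]=O`

Let us start with the bonds, colleagues. One bond has to be made, C1-H4, and one has to be broken, C4-H4. We write the reactant as `C[C:1]#[C:5][CH:4]=O` and the product as `C[CH:1]=[C:5]=[C:4]=O`, so that everybody can see where the labels sit.

In the reactant, H4 is the hydrogen of the aldehyde group on C4. C4 is bonded to C5, and C5 is joined to C1 by the triple bond; C1 also carries the methyl group. In the product, the former H4 stands on C1, and the chain from C1 through C5 and C4 to the oxygen is drawn with double bonds throughout. Along with the hydrogen, then, the carbon skeleton is redrawn. C5-C4 rises to a double bond. C1-C5 drops to a double bond.

The hydrogen travels from C4 to C1 across C5. The reacting atoms are H4, C4, C5 and C1, and at the transition state they form a ring of four atoms.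

What do we want to know? How high is the barrier for this shift? Where on the path does the transition state lie? How does H4 stand between its two carbons as we go along? And does the path run in one stage or in several?

We need two conventions on the board. For the bonds, bond orders are Wiberg bond orders in the IAO basis and charges are IAO charges. For the energies, unless something else is named, an energy here is an electronic energy at B3LYP-D3(BJ)/def2-SVP in the gas phase, and a barrier is counted from the minimum at the reactant end of the path.

Now we walk along the path from the reactant end, and we keep our eyes on H4 and its distances to C4 and C1. At our opening stop, 25% into the stretch of the path in which the bonds change, the electronic energy at B3LYP-D3(BJ)/def2-SVP in the gas phase stands at 78.1 kcal/mol above the minimum at the reactant end of the path; C1-H4 is 1.64 Å long (bond order 0.14), C4-H4 is 1.24 Å long (0.63).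

Where is the top of the hill? In the calculation, the transition state comes at 34% of the stretch of the path in which the bonds change. On its character, judged by how far the bond changes have come, the transition state is early. For the two bonds to hydrogen at that place, at the transition state, C4-H4 is further along than C1-H4.

How far along is each of these two bonds when its change is at the midpoint? The computed bond orders say that C4-H4 is half changed at 39% of the stretch of the path in which the bonds change, and that C1-H4 is half changed at 53% of that stretch.

We move on past the top and look at the same two distances again, now with H4 on the other side of the four-membered ring. Here, 73% into the stretch of the path in which the bonds change, the electronic energy at B3LYP-D3(BJ)/def2-SVP in the gas phase stands at 59.6 kcal/mol above the minimum at the reactant end of the path; C1-H4 is 1.20 Å long (bond order 0.71), C4-H4 is 1.60 Å long (0.11).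

On the question of stages, the path has a single stage.

That leaves the height itself, which we write in the corner of the board. The path we have walked has a barrier of 79.2 kcal/mol in electronic energy above the minimum at the reactant end of the path at B3LYP-D3(BJ)/def2-SVP in the gas phase. Single-point energies on the same geometries yield a barrier of 76.8 kcal/mol in electronic energy above the minimum at the reactant end of the path at ωB97M-V/def2-TZVP//B3LYP-D3(BJ)/def2-SVP in the gas phase.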